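Let us put the step on the board: `ClCC(=O)N(c1ccccc1)[C:7](=[CH2:8])c1ccccc1.[C:6](C)(C)C>>c1cccc(N(C(CCl)=O)[C:7](c2ccccc2)[CH2:8][C:6](C)(C)C)c1`. We look at the two reacting carbons of the substrate. C7 carries a phenyl ring and a nitrogen, and that nitrogen bears a second phenyl ring and a chloroacetyl group. C8 is a methylene carbon with two hydrogens and no other group. In the tert-butyl radical, C6 is the central carbon and carries three methyl groups. The drawing shows an attack of a carbon radical on the methylene carbon of a vinyl arene. One bond forms here, C8-C6, and C8-C7 drops to a single bond.

That leaves us with some questions. How far apart are C8 and C6 at the saddle? What has happened to the length of C8-C7 in that same structure? How high does the barrier lie, and where does the step finish?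

Let us take the geometry first. The transition state has C8-C6 measuring 2.36 Å at the saddle point and a C8-C7 distance of 1.35 Å at the saddle. Beside that we set the substrate, with C8-C7 at 1.33 Å in the path's first minimum. The other side of this step shows C8-C7 measuring 1.49 Å at the product end of the path and a C8-C6 distance of 1.55 Å at the end of the path.

Now we turn to the energies: the zero is the partners' complex, in gas-phase electronic energy. Both energies and geometries are those of OrbMol v2 (a neural network potential). How high is the climb? For this pair of partners, the calculation puts it at a barrier of 2.6 kcal/mol. And where does the step finish? We find a -31.4 kcal/mol reaction energy between the two end minima. The barrier counts from a single conformer and arrangement of the partners, and a lower one is not ruled out. The potential mimics ωB97M-V with def2-TZVPD.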